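`C[C:2]1=[CH:1][C:9](=O)[C:6]1(O)O`

Which bonds have to be made and broken among C1, C2, C6 and C9 in `C[C:2]1=[CH:1][C:9](=O)[C:6]1(O)O>>C[C:2]([CH:1]=[C:9]=O)=[C:6](O)O`? What changes in this step is this: a carbon-carbon bond breaks, two carbon-carbon single bonds become double bonds and a carbon-carbon double bond becomes a single bond; the class of this step holds steps that start from one molecule, taken from a public data set and computed anew, that share one pattern of such changes with it. Of a structure only the changing bonds, and which of them have an atom in common, decide on membership; 10 non-hydrogen atoms is the largest member's size.

Now put labels on that. What are you looking at on the left? You have a cyclobutenone, a four-membered carbon ring made of C1, C2, C6 and C9. Where does each group sit? C2 carries a methyl group and is double-bonded to C1, which carries one hydrogen. C9 is the ketone carbon, with its oxygen doubly bonded to it. C6 lies between C9 and C2 and carries two hydroxyl groups. Which bond goes? C6-C9 breaks, and the ring is open. C6-C2 rises to a double bond, C2-C1 drops to a single bond, and C9-C1 rises to a double bond. What is new on the right? You now have an open chain with a ketene end, where C9 bears its oxygen and C1 by double bonds, while C6 bears its two hydroxyl groups and a double bond to C2. And at the saddle point? There the reacting atoms C1, C2, C6 and C9 form a ring of four atoms.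

B3LYP-D3(BJ)/def2-SVP, gas phase, for energies, geometries and harmonic frequencies alike; in this class one molecule passes through the saddle point, and both barriers count from the minimum at the reactant end of the path. Zero-point energy is what a molecule's vibrations keep at absolute zero; a barrier takes in its change from starting point to saddle point. For this step the calculation gives 29.4 kcal/mol in electronic energy and 28.1 kcal/mol with zero-point energy: its correction is -1.3 kcal/mol. 35 steps of the class are counted: their median correction is -1.6 kcal/mol, and four of five run from -2.1 kcal/mol to -1.2 kcal/mol; this step's correction lies inside that range. For a further step of the class: its electronic barrier less 1.6 kcal/mol, margin 0.5 kcal/mol: enough in at least four of five counted steps. The rule's answer for this step is 27.8 kcal/mol, the calculated barrier 28.1 kcal/mol; they part by 0.3 kcal/mol: inside the margin.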